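The bonds to be made and broken carry their atom labels in `CC[C:3]([N-:2][N+:5]#[C:4]C)=[O:9]>>CC[c:3]1[n:2][n:5][c:4](C)[o:9]1`. As drawn, from left to right, this step is a ring closure of an N-acyl nitrile imine to a 1,3,4-oxadiazole. One bond has to be made, C4-O9, and nothing has to break outright; the other changes rewrite multiple bonds between atoms that are already joined. The reactant is an open chain. Its carbonyl carbon C3 carries an ethyl group, has a double bond to O9 and a single bond to N2, which bears the formal negative charge. N2 is bonded to N5, which bears the formal positive charge and has a triple bond to C4, and C4 carries a methyl group. On the product side, O9 is joined to both C3 and C4. N2-C3 rises to a double bond, C3-O9 drops to a single bond, and C4-N5 is drawn double in place of triple. The product is a neutral five-membered ring of two carbons, two nitrogens and one oxygen. A reaction energy is the difference between the reactant and the product, each at its lowest located minimum; the comparison is of electronic energies in the gas phase; the two levels differ in how the energy is computed, not in the structures: the geometries are those of B3LYP-D3(BJ)/def2-SVP. This step's reaction energy reads -37.4 kcal/mol at M06-2X/def2-TZVP and -40.9 kcal/mol at ωB97M-V/def2-TZVP: the reaction energy shifts by -3.5 kcal/mol. Among the 134 steps counted for this class, shifts run from -3.6 kcal/mol to -3.1 kcal/mol in eight cases of ten, with a median of -3.3 kcal/mol; this step is among those counted and lies inside that span. On a further step of the class, the class's rule gives that step's reaction energy at ωB97M-V/def2-TZVP as the one at M06-2X/def2-TZVP less 3.3 kcal/mol, allowing 0.3 kcal/mol (how far that span reaches from its median); what the margin covers is the shift's spread among the counted steps, not the error of either level. For this step the rule yields -37.4 kcal/mol less 3.3 kcal/mol, that is -40.7 kcal/mol, where ωB97M-V/def2-TZVP gives -40.9 kcal/mol; the difference, 0.2 kcal/mol, is inside the margin.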